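What the forecaster could see was the drawing of the step and the list of bonds that change; what it could not see was any number from the calculation. The step as drawn is `C[C@@:5]1(CC#N)[CH2:6][O:4][C:8]1=O>>C[C:5](CC#N)=[CH2:6].O=[C:8]=[O:4]`. The step drawn here, read from left to right, is a loss of carbon dioxide from a beta-lactone ([2+2] cycloreversion to an alkene).

Go through the drawing atom by atom. The reactant has a four-membered ring. Inside it, C5 carries a methyl group and a cyanomethyl group, C6 is a plain methylene, O4 is the ring oxygen and C8 is the carbonyl carbon. Two bonds break, C5-C8 and C6-O4. C5-C6 rises to a double bond, which gives the alkene, and O4-C8 rises to a double bond, which gives carbon dioxide. The cyano group stays on its side chain, and none of its bonds change.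

The forecaster reasoned that C6-O4 was the weaker and more polar of the two bonds that break, and that it should stretch further than C5-C8. It reasoned that a bare methylene at C6 offered no help to positive charge there, which should make the climb harder. In the forecaster's view, the cyano group should give some help to negative character at C5. The forecaster judged that the step would release energy overall, which should pull the saddle point toward the reactant side. It argued that the need to break two bonds should keep the saddle point near the middle of the path. The forecaster concluded that the transition state would be central, and it guessed a figure for the barrier and for each of the two breaking bonds.

Now to the calculation, and to the ring as it opens. The optimised structures have C5-C8 measuring 1.54 Å at the reactant end of the path and C5-C8 measuring 1.83 Å at the transition state. The forecast of 1.90 Å for C5-C8 was 0.07 Å too long, which counts as a hit.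

The other breaking bond comes next, running from C6-O4 measuring 1.46 Å at the reactant end of the path to C6-O4 measuring 2.08 Å at the transition state. The forecast of 2.05 Å for C6-O4 was 0.03 Å too short, which counts as a hit.

The saddle point carries a single imaginary frequency of 868i cm-1. C5-C8 makes up 70% of the stretching of the two breaking bonds in the imaginary mode, and C6-O4 makes up 30% of the stretching of the two breaking bonds in the imaginary mode. The path runs in one stage.

How far have the bonds come at that point? The bond orders are of Wiberg's kind, in the IAO basis and the charges are IAO charges, at B3LYP-D3(BJ)/def2-SVP. The saddle point has C5-C8 with a bond order of 0.49 at the transition state and C6-O4 with a bond order of 0.26. The two bonds headed for double-bond status appear as C5-C6 with a bond order of 1.27 and O4-C8 with a bond order of 1.48. C5-C8 has made 46% of its change in bond order, and C6-O4 has made 72% of its change in bond order. The two breaking bonds have made 59% of their change in bond order on average. The blind forecast that the transition state would be central holds: the saddle point is central.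

That leaves the energy, which is what a chemist planning this step wants to know. What follows is electronic energy at ωB97M-V/def2-TZVP on geometries from B3LYP-D3(BJ)/def2-SVP in the gas phase wherever nothing else is named, with each barrier counted from the reactant at its lowest located minimum. Across the whole step the calculation has a reaction energy in electronic energy between the separate, relaxed molecules of the two sides at ωB97M-V/def2-TZVP//B3LYP-D3(BJ)/def2-SVP in the gas phase that comes to -11.7 kcal/mol. The climb to the saddle point comes out as a 44.5 kcal/mol barrier in electronic energy above the reactant at its lowest located minimum at ωB97M-V/def2-TZVP//B3LYP-D3(BJ)/def2-SVP in the gas phase. The blind forecast of 42.0 kcal/mol for the barrier in electronic energy above the reactant at its lowest located minimum at ωB97M-V/def2-TZVP//B3LYP-D3(BJ)/def2-SVP in the gas phase was 2.5 kcal/mol too low.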